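The question is what happens to the ring in `CO[C@@H:2]1[C:5](=O)[CH:9]=[C:1]1c1ccc(Br)cc1>>CO/[CH:2]=[C:1](\c1ccc(Br)cc1)[CH:9]=[C:5]=O`, how far its bonds have come at the transition state, and how high the climb is.

On seeing the structures the forecaster pictured the former carbonyl carbon C5 as the central carbon of a ketene, with C2 and C1 as the carbons of a new alkene. The drawing gives a four-membered ring of C1, C2, C5 and C9, with the methoxy group on C2, the carbonyl oxygen on C5 and the bromophenyl group on C1. Going from left to right, C5-C2 breaks, C1-C2 rises to a double bond, C5-C9 rises to a double bond and C9-C1 drops to a single bond. The product keeps the methoxy group on C2 and the bromophenyl group on C1, and C5 ends up bonded to C9 and to its oxygen alone. The step drawn here, read from left to right, is an electrocyclic ring opening of a cyclobutenone to a vinylketene.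

The forecaster reasoned that the methoxy oxygen would stabilize the electron-poor developing terminus at C2. It expected that group to swing outward, away from the ketene terminus. It argued that the outward rotation would lower the barrier substantially. The forecaster judged that the bromophenyl group on C1 would conjugate with the forming framework and stabilize the transition state. It thought the para bromine would have only a mild electronic effect. The forecaster argued that opening a four-membered ring should give a strong push toward the product. It expected the transition state to lie roughly midway along the path, and it guessed a value for the stretched C5-C2 distance there. The forecaster reasoned that the barrier would come from a balance between that push and the intrinsic cost of the electrocyclic distortion. It expected the outward methoxy group to help on the side of the push, and it guessed a free energy barrier from that balance.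

The answer starts at the saddle point itself. The saddle point of this step has a single imaginary frequency of 566i cm-1.

The next question concerns the stretch of the breaking bond. The optimised path runs from a C5-C2 distance of 1.57 Å at the reactant end of the path to a C5-C2 distance of 2.09 Å at the transition state. The forecast of 2.10 Å for C5-C2 came out 0.01 Å too long, which counts as a hit.

Distance alone leaves open how far the electrons have moved, and bond orders speak to that. Here by bond order is meant the Wiberg bond order in the IAO basis, by charge the IAO charge, at B3LYP-D3(BJ)/def2-SVP. The breaking bond shows a bond order of 0.41 for C5-C2 at the transition state, and C5-C2 has made 57% of its change in bond order. The other three bonds that change show a bond order of 1.36 for C5-C9, a bond order of 1.26 for C1-C2 and a bond order of 1.34 for C9-C1. On the place of the saddle point along the path, the blind forecast that the transition state would be central holds: the transition state is central. Along the path the bonds change in one stage.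

The two atoms of the breaking bond are the next thing to look at, each at both points of the path. The carbonyl carbon appears on the path as C5 with a charge of 0.35 e at the reactant end of the path, then C5 with a charge of 0.36 e at the transition state. Its neighbour across the breaking bond appears as C2 with a charge of 0.04 e at the reactant end of the path, then C2 with a charge of -0.02 e at the transition state.

That leaves the energy of the step. Here what follows is free energy (harmonic, 1 M) at ωB97M-V/def2-TZVP on geometries from B3LYP-D3(BJ)/def2-SVP in the gas phase wherever nothing else is named, with each barrier counted from the reactant at its lowest located minimum. For the step as a whole the calculation gives a reaction energy of -1.0 kcal/mol in free energy (harmonic, 1 M) between the separate, relaxed molecules of the two sides at ωB97M-V/def2-TZVP//B3LYP-D3(BJ)/def2-SVP in the gas phase. At this level the result falls short of the strong push toward the product that the forecaster expected.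

Two continuum models then test the medium. Going from the gas phase to the SMD (solvation model based on density) continuum model of acetonitrile at B3LYP-D3(BJ)/def2-SVP, in electronic energy, raises the barrier, counted from the reactant at its lowest located minimum, by 1.2 kcal/mol. Going from the gas phase to the SMD (solvation model based on density) continuum model of toluene at B3LYP-D3(BJ)/def2-SVP, in electronic energy, moves the barrier, counted from the reactant at its lowest located minimum, by 0.9 kcal/mol, which counts as about the same.

The height of the barrier is the last question, and five levels of theory answer it on the same geometries. With the saddle point and the minima on both sides kept as optimised at B3LYP-D3(BJ)/def2-SVP, the barrier in free energy (harmonic, 1 M) above the reactant at its lowest located minimum in the gas phase comes to 19.8 kcal/mol at B3LYP-D3(BJ)/def2-SVP, 20.4 kcal/mol at B3LYP-D3(BJ)/6-31G(d), 21.0 kcal/mol at PBE0-D3(BJ)/def2-TZVP, 24.8 kcal/mol at ωB97X-D/def2-SVP and 23.5 kcal/mol at ωB97M-V/def2-TZVP. The blind forecast of 26.0 kcal/mol for the barrier in free energy (harmonic, 1 M) above the reactant at its lowest located minimum at ωB97M-V/def2-TZVP//B3LYP-D3(BJ)/def2-SVP in the gas phase came out 2.5 kcal/mol too high.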